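Student: What happens along this step, and how high is the climb: `O=[C:2]1[CH:4]=[CH:9][C@@H:3]1OC(F)(F)F>>O=[C:2]=[CH:4]/[CH:9]=[CH:3]/OC(F)(F)F`?

Tutor: Let's begin with the left-hand drawing and see what sits where. The reactant is a four-membered ring. Going round it, C2 carries the carbonyl oxygen, C4 and C9 share the ring's double bond, and C3 carries a hydrogen and an oxygen that leads on to the trifluoromethyl group. C2-C3 therefore joins the carbonyl carbon to the carbon bearing that oxygen, and both of its ends carry an oxygen. Now look at the right-hand drawing. C2-C3 breaks, and the ring is gone. C2-C4 rises to a double bond, so C2 ends up with two double bonds, one to oxygen and one to C4. C9-C3 rises to a double bond as well, and C4-C9 drops to a single bond.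

As drawn, from left to right, this step is an electrocyclic ring opening of a cyclobutenone to a vinylketene.

That leaves several open questions, so we need a common language for them: by bond order is meant the Wiberg bond order in the IAO basis, by charge the IAO charge, at B3LYP-D3(BJ)/def2-SVP. How far has the breaking bond stretched at the saddle point? How much of its bonding is left there? What are the neighbouring bonds doing meanwhile? Does charge build up at either end of the breaking bond?

Take the stretch to begin with. The calculation has C2-C3 at 1.58 Å at the reactant end of the path, and then C2-C3 at 2.11 Å at the transition state. The optimised saddle point also shows a bond order of 0.41 for C2-C3, and C2-C3 stands at 58% of its change in bond order. Around the breaking bond, the same structure has a bond order of 1.32 for C2-C4, a bond order of 1.32 for C9-C3 and a bond order of 1.45 for C4-C9. Where does that place the saddle point on the path? The transition state is central, and along the path the bonds change in one stage.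

Now for the charges at the two ends. C2 shows 0.36 e on C2 at the reactant end of the path and 0.38 e on C2 at the transition state. C3 shows 0.02 e on C3 at the reactant end of the path and -0.05 e on C3 at the transition state.

That brings us to your second question, how high the climb is. Unless something else is named, an energy here is an enthalpy at ωB97M-V/def2-TZVP on geometries from B3LYP-D3(BJ)/def2-SVP in the gas phase and a barrier is counted from the reactant at its lowest located minimum. For this ring opening the calculation gives a barrier of 22.5 kcal/mol at ωB97M-V/def2-TZVP//B3LYP-D3(BJ)/def2-SVP in the gas phase, in enthalpy, above the reactant at its lowest located minimum.

Does a surrounding medium change that picture? With a different setup, the barrier, counted from the reactant at its lowest located minimum, rises by 2.0 kcal/mol on the way from the gas phase into the SMD (solvation model based on density) continuum model of acetonitrile, at B3LYP-D3(BJ)/def2-SVP, in electronic energy. For the other medium tried, the barrier, counted from the reactant at its lowest located minimum, rises by 1.4 kcal/mol on the way from the gas phase into the SMD (solvation model based on density) continuum model of toluene, at B3LYP-D3(BJ)/def2-SVP, in electronic energy.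

And where does the step end, once the open chain has formed? The gas-phase calculation closes the path with a reaction energy of -5.0 kcal/mol at ωB97M-V/def2-TZVP//B3LYP-D3(BJ)/def2-SVP in the gas phase, in enthalpy, between the reactant and the product, each at its lowest located minimum.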